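`CN(C)C(=O)N1CC[C:1](=[O+:3][O-:6])[CH2:7]C1`

One bond forms and one breaks in this step: H7-O6 forms and H7-C7 breaks, and you can read both off `CN(C)C(=O)N1CC[C:1](=[O+:3][O-:6])[CH2:7]C1>>CN(C)C(=O)N1CC[C:1]([O:3][OH:6])=[CH:7]C1`. The step drawn here, read from left to right, is a 1,4-shift of a hydrogen from the syn alkyl group of a carbonyl oxide to its end oxygen.

Take the left side atom by atom. You have a six-membered ring with one nitrogen in it, and that nitrogen carries a carbonyl group, whose carbon in turn holds a dimethylamino nitrogen. C1 is a ring carbon, and it is double-bonded to O3. O3 carries a formal plus charge and is bonded to O6, the end oxygen, which carries a formal minus charge. C7 is the ring neighbour of C1, and it holds H7 and a second hydrogen.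

Now the right side. The former H7 sits on O6, and neither oxygen carries a formal charge any more. C7-C1 rises to a double bond, and C1-O3 drops to a single bond. O3 stays on C1, and O6 stays on O3. The carbonyl group on the ring nitrogen and the dimethylamino nitrogen are drawn alike on both sides, and the ring keeps its six atoms. Keep your eyes on H7, on C7 and on O6.

Two conventions before you walk the path. By bond order is meant the Wiberg bond order in the IAO basis. What follows is electronic energy at B3LYP-D3(BJ)/def2-SVP in the gas phase, with each barrier counted from the minimum at the reactant end of the path, wherever nothing else is named.

Where does the transition state lie? The transition state comes at 35% of the stretch of the path in which the bonds change. What do H7-O6 and H7-C7 look like at that point? At 35% of the stretch of the path in which the bonds change, the electronic energy at B3LYP-D3(BJ)/def2-SVP in the gas phase is 15.4 kcal/mol above the minimum at the reactant end of the path, with H7-O6 at 1.36 Å (bond order 0.37), H7-C7 at 1.34 Å (0.50). Early or late, then? Early or late is judged here by the bond orders: on average the two forming and breaking bonds have come 43% of their way at the transition state (early under 40%, late over 60%), which makes it central; the place on the way, in per cent of the stretch, is a second measure. How high is that barrier? You are looking at a barrier of 15.4 kcal/mol in electronic energy above the minimum at the reactant end of the path at B3LYP-D3(BJ)/def2-SVP in the gas phase. Beside it stands a barrier of 15.1 kcal/mol in electronic energy above the minimum at the reactant end of the path at ωB97M-V/def2-TZVP//B3LYP-D3(BJ)/def2-SVP in the gas phase. The path has a single stage.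

And further along the path, what do H7-O6 and H7-C7 look like? At 73% of the stretch of the path in which the bonds change, the electronic energy at B3LYP-D3(BJ)/def2-SVP in the gas phase is 3.1 kcal/mol below the minimum at the reactant end of the path, with H7-O6 at 0.99 Å (bond order 0.76), H7-C7 at 1.82 Å (0.08). From the point at 73% of that stretch the energy has 14.8 kcal/mol yet to fall to the minimum at the product end of the path. For the whole step you get a reaction energy that comes to -17.9 kcal/mol in electronic energy between the minima at the two ends of the path at B3LYP-D3(BJ)/def2-SVP in the gas phase.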